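`CS[C:5]([O:7][CH2:1][C:8](c1ccco1)=[CH2:4])=[S:2]>>CS[C:5](=[O:7])[S:2][CH2:4][C:8](c1ccco1)=[CH2:1]`

`COC[C:8](=[CH2:4])[CH2:1][O:7][C:5](SC)=[S:2]>>COC[C:8]([CH2:4][S:2][C:5](SC)=[O:7])=[CH2:1]`

Each of the two reactions drawn here, read from left to right, is a [3,3] rearrangement of an O-allylic thiono compound to the S-allylic thiolo compound, drawn as one step.

The single change between the two structures is the group on C8: a furan ring bound through its carbon next to the ring oxygen in the 2-furyl member, a methoxymethyl group bound through its methylene carbon in the methoxymethyl member. In both reactants C5 carries a methylthio group, a double bond to S2 and a single bond to O7; O7 is joined to the methylene carbon C1, and C1 to C8, which is double-bonded to the terminal methylene carbon C4. The reacting atoms are the six of the chain S2, C5, O7, C1, C8 and C4. In both reactions S2-C4 forms and O7-C1 breaks. In the same step C5-O7 rises to a double bond, S2-C5 drops to a single bond, C1-C8 rises to a double bond and C8-C4 drops to a single bond. The varied group sits on C8, an atom that neither gains nor loses a bond partner, directly next to C1 and C4, the two carbons where a bond breaks and a bond forms. In each product S2 links C5 to C4, C5 is a carbonyl carbon bearing O7 and the methylthio group, and C1 is the terminal methylene carbon of the double bond to C8.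

Two barriers that lie 1.0 kcal/mol or less apart count as too close to call; the energies at both levels rest on the geometries optimised at B3LYP-D3(BJ)/def2-SVP; the two barriers have the same kind of zero: the reactant at its lowest located minimum; every barrier below is an electronic energy in the gas phase. Each member's transition state is a boat; the chair paths are not compared here. The 2-furyl member comes to a barrier of 24.3 kcal/mol at B3LYP-D3(BJ)/def2-SVP, the methoxymethyl member to one of 26.7 kcal/mol: the two lie 2.4 kcal/mol apart, and the 2-furyl member has the lower barrier. At ωB97M-V/def2-TZVP one finds a barrier of 29.4 kcal/mol for the 2-furyl member and of 31.3 kcal/mol for the methoxymethyl member, a gap of 1.9 kcal/mol with the 2-furyl member as the lower. Set against B3LYP-D3(BJ)/def2-SVP, ωB97M-V/def2-TZVP moves the 2-furyl member's barrier by +5.1 kcal/mol and the methoxymethyl member's by +4.6 kcal/mol; the gap between the two, counted as the methoxymethyl member's barrier less the 2-furyl member's, changes from +2.4 kcal/mol to +1.9 kcal/mol, by 0.5 kcal/mol. Across 143 counted pairs of 121 reactions in this class, by size, the median move is 5.1 kcal/mol for a barrier and 0.4 kcal/mol for a gap, and eight gaps of ten move by 0.8 kcal/mol or less; among the 79 pairs with a called gap at B3LYP-D3(BJ)/def2-SVP the order is the same at ωB97M-V/def2-TZVP for 68, the other way round for none and too close to call for 11; the count takes in this pair too. Should a further pair of this class come up, what the gap is at B3LYP-D3(BJ)/def2-SVP serves as the estimate at ωB97M-V/def2-TZVP, and eight of ten stay within 0.8 kcal/mol of that; a single barrier is another matter: its median move, 5.1 kcal/mol, is at least twice the gap's, 0.4 kcal/mol; none of these numbers says how accurate either level is. Worked on this pair: a move of 0.5 kcal/mol, within the allowance of 0.8 kcal/mol; and the order stands: the lower barrier is the 2-furyl member's at B3LYP-D3(BJ)/def2-SVP and at ωB97M-V/def2-TZVP.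

How often such an estimate holds was counted on some computed cases of the class; for further cases it may hold less often.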